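In `C/[CH:9]=[CH:6]/[CH2:2][S@@:8](C)=[O:5]>>C[C@@H:9]([CH:6]=[CH2:2])[O:5][S:8]C`, the new bond is C9-O5 and the bond lost is C2-S8. As drawn, from left to right, this step is a [2,3]-sigmatropic rearrangement of an allylic sulfoxide or selenoxide (the Mislow-Evans type). The reactant is an allylic sulfoxide: S8 carries O5, a methyl group and the methylene carbon C2, and it is a stereocentre as drawn. C2 is bonded to C6, and C6 is joined to C9 by a trans double bond; C9 bears one hydrogen and a methyl group. The product is a sulfenate ester, in which O5 bridges C9 and S8, and S8 carries a methyl group as its one carbon substituent. C9 is a stereocentre in the product, with four different substituents: O5, a hydrogen, a methyl group and the vinyl carbon C6. In the same step C6-C2 rises to a double bond, with C2 as a terminal methylene end, while C9-C6 drops to a single bond and S8-O5 drops to a single bond. Only the level of the energy changes: the geometries are those of B3LYP-D3(BJ)/def2-SVP; reaction energies are differences between the reactant and the product, each at its lowest located minimum; the energies are electronic, in the gas phase. At B3LYP-D3(BJ)/def2-SVP this step's reaction energy is -9.3 kcal/mol; at ωB97M-V/def2-TZVP it is 0.1 kcal/mol; that is a shift of +9.4 kcal/mol; so the reaction energy changes sign with the level. Among the 139 steps counted for this class, the same change of level shifts the reaction energy by +8.8 kcal/mol in the median, by +2.1 kcal/mol to +10.7 kcal/mol in eight of ten; this step, one of those counted, lies inside that span. Given a further step of the class, its reaction energy at B3LYP-D3(BJ)/def2-SVP plus 8.8 kcal/mol stands for the one at ωB97M-V/def2-TZVP, usually to within 6.7 kcal/mol (how far the span above reaches from its median); such a margin covers the move from one level to the other and says nothing of the error left at the second. Worked on this step, -9.3 kcal/mol plus 8.8 kcal/mol makes -0.5 kcal/mol, against 0.1 kcal/mol at ωB97M-V/def2-TZVP; 0.6 kcal/mol apart, inside the margin.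

How often such an estimate holds was counted on some computed cases of the class; for further cases it may hold less often.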